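A: Start from the drawing, `CO[C:8](=[CH2:3])[O:7][CH2:4]/[CH:9]=[CH:2]/OC(C)C`. C8 carries a methoxy group, the terminal methylene C3 and the oxygen O7. O7 is tied to the methylene C4, C4 to C9, and C9 is doubly bonded to C2, which bears an isopropoxy group.

B: So two double bonds, joined through O7 and C4. Which atoms can meet?

A: The two outer ends, C3 and C2. C3-C2 forms, and O7-C4 breaks in the same step. C3-C8 drops to a single bond, while C8-O7 rises to a double bond. In the allyl part C9-C2 drops to a single bond and C4-C9 rises to a double bond.

B: And what comes out?

A: `CO[C:8]([CH2:3][C@H:2](OC(C)C)[CH:9]=[CH2:4])=[O:7]`, a methyl ester. C2 is now a stereocentre that keeps its isopropoxy group and holds a vinyl group made of C9 and C4.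

B: What shape do the reacting atoms take at the saddle point?

A: A ring of six atoms, a chair. The geometries were optimised at B3LYP-D3(BJ)/def2-SVP in the gas phase.

B: Then every other level is a single point on those structures. How is the energy counted?

A: In what comes next, barriers are counted from the reactant at its lowest located minimum; unless something else is named they are given in electronic energy, in the gas phase, at B3LYP-D3(BJ)/def2-SVP.

B: How does the barrier differ once the dispersion term is left out and the basis set is kept?

A: For that pair of levels, in electronic energy in the gas phase, the change from B3LYP-D3(BJ)/def2-SVP to B3LYP/def2-SVP//B3LYP-D3(BJ)/def2-SVP raises the barrier, counted from the reactant at its lowest located minimum, by 2.8 kcal/mol.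

B: And with the dispersion term kept but the other basis set?

A: Here, in electronic energy in the gas phase, the change from B3LYP-D3(BJ)/def2-SVP to B3LYP-D3(BJ)/6-31G(d)//B3LYP-D3(BJ)/def2-SVP lowers the barrier, counted from the reactant at its lowest located minimum, by 1.5 kcal/mol.

B: Now the second family of levels. What does its triple-split basis with diffuse functions do?

A: In that case, in electronic energy in the gas phase, the change from B3LYP-D3(BJ)/def2-SVP to ωB97X-D/6-311+G(d,p)//B3LYP-D3(BJ)/def2-SVP raises the barrier, counted from the reactant at its lowest located minimum, by 4.4 kcal/mol.

B: And with the geometry's own basis set?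

A: There, in electronic energy in the gas phase, the change from B3LYP-D3(BJ)/def2-SVP to ωB97X-D/def2-SVP//B3LYP-D3(BJ)/def2-SVP raises the barrier, counted from the reactant at its lowest located minimum, by 6.5 kcal/mol.

B: One level remains.

A: For it, in electronic energy in the gas phase, the change from B3LYP-D3(BJ)/def2-SVP to ωB97X-D/def2-TZVP//B3LYP-D3(BJ)/def2-SVP raises the barrier, counted from the reactant at its lowest located minimum, by 5.1 kcal/mol.

B: Those were the shifts. How high does the saddle point stand at each level?

A: Level by level, on the geometries optimised at B3LYP-D3(BJ)/def2-SVP, the saddle point's and those of the minima on both sides, the barrier in electronic energy above the reactant at its lowest located minimum in the gas phase comes to 19.0 kcal/mol at B3LYP-D3(BJ)/def2-SVP, 21.7 kcal/mol at B3LYP/def2-SVP, 17.4 kcal/mol at B3LYP-D3(BJ)/6-31G(d), 23.3 kcal/mol at ωB97X-D/6-311+G(d,p), 25.5 kcal/mol at ωB97X-D/def2-SVP and 24.1 kcal/mol at ωB97X-D/def2-TZVP.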